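Take the drawing as it stands: `COC(C[S:3]C)OC.N#C[CH2:6][Br:9]>>COC(C[S@@+:3](C)[CH2:6]C#N)OC.[Br-:9]`. On S3 sit a methyl group and a methylene carbon, and that methylene leads to an acetal carbon bearing two methoxy groups. C6 is a methylene carbon that bears the cyano group and Br9. As drawn, from left to right, this step is a bimolecular alkylation of a sulfide by an alkyl halide to a sulfonium salt. S3-C6 forms and C6-Br9 breaks, and two neutral molecules become a sulfonium cation and a bromide anion.

What could be said of this step from the structures alone? The forecaster reasoned that S3 would attack C6 from the side opposite Br9. It thought the charge created from neutral partners would make the step strongly dependent on the solvent. The forecaster argued that the cyano group on C6 would accelerate the backside attack. Bromide was expected to be a good leaving group. The two acetal oxygens were expected to damp the sulfur lone pairs slightly. The forecaster expected a barrier typical of a sulfide and an activated bromide in a polar medium. It also expected a mildly downhill reaction energy. It reasoned that the continuum would pay for the charge separation and that sulfonium formation should release little by itself.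

What has to be fixed before any height means something? For what follows, energies are given in electronic energy at ωB97M-V/def2-TZVP//B3LYP-D3(BJ)/ma-def2-SVP (with p functions on hydrogen) in a conductor-like polarizable continuum model of acetonitrile, unless something else is named, and a barrier is counted from the separated molecules; the geometries were optimised in that medium too. The calculation then finds a 19.1 kcal/mol barrier in electronic energy above the separated molecules at ωB97M-V/def2-TZVP//B3LYP-D3(BJ)/ma-def2-SVP (with p functions on hydrogen) in a conductor-like polarizable continuum model of acetonitrile. As to that height, the blind forecast of 18.0 kcal/mol for the barrier in electronic energy above the separated molecules at ωB97M-V/def2-TZVP//B3LYP-D3(BJ)/ma-def2-SVP (with p functions on hydrogen) in a conductor-like polarizable continuum model of acetonitrile lies 1.1 kcal/mol under the calculated value and counts as a hit.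

But is a bare electronic energy the quantity to quote? Zero-point energy is the vibrational energy that a molecule keeps even in its lowest state. With that term included, the saddle point stands at a 19.4 kcal/mol barrier in electronic energy with zero-point energy above the separated molecules at ωB97M-V/def2-TZVP//B3LYP-D3(BJ)/ma-def2-SVP (with p functions on hydrogen) in a conductor-like polarizable continuum model of acetonitrile. Does enthalpy tell another story? The same saddle point carries a 19.6 kcal/mol barrier in enthalpy above the separated molecules at ωB97M-V/def2-TZVP//B3LYP-D3(BJ)/ma-def2-SVP (with p functions on hydrogen) in a conductor-like polarizable continuum model of acetonitrile. And what of free energy? Here the calculation has a 30.8 kcal/mol barrier in free energy (harmonic, 1 atm) above the separated molecules at ωB97M-V/def2-TZVP//B3LYP-D3(BJ)/ma-def2-SVP (with p functions on hydrogen) in a conductor-like polarizable continuum model of acetonitrile. That answer leans on how the low modes are treated, and the other treatment yields a 32.1 kcal/mol barrier in free energy (low modes after Grimme, 1 atm) above the separated molecules at ωB97M-V/def2-TZVP//B3LYP-D3(BJ)/ma-def2-SVP (with p functions on hydrogen) in a conductor-like polarizable continuum model of acetonitrile. It leans on the standard state as well, and the change of state brings a 28.9 kcal/mol barrier in free energy (harmonic, 1 M) above the separated molecules at ωB97M-V/def2-TZVP//B3LYP-D3(BJ)/ma-def2-SVP (with p functions on hydrogen) in a conductor-like polarizable continuum model of acetonitrile. With both choices changed, the figure is a 30.2 kcal/mol barrier in free energy (low modes after Grimme, 1 M) above the separated molecules at ωB97M-V/def2-TZVP//B3LYP-D3(BJ)/ma-def2-SVP (with p functions on hydrogen) in a conductor-like polarizable continuum model of acetonitrile.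

How much hangs on the functional? Keeping the structures of the saddle point and of the minima on both sides as B3LYP-D3(BJ)/ma-def2-SVP (with p functions on hydrogen) gave them, the barrier in electronic energy above the separated molecules in a conductor-like polarizable continuum model of acetonitrile is 10.1 kcal/mol at B3LYP-D3(BJ)/ma-def2-SVP (with p functions on hydrogen), 13.1 kcal/mol at PBE0-D3(BJ)/def2-TZVP, 19.3 kcal/mol at ωB97X-D/def2-TZVP and 19.1 kcal/mol at ωB97M-V/def2-TZVP.

What does the medium contribute to the barrier? Going from the gas phase to a conductor-like polarizable continuum model of acetonitrile at B3LYP-D3(BJ)/ma-def2-SVP (with p functions on hydrogen), both on the geometries optimised in a conductor-like polarizable continuum model of acetonitrile, in electronic energy, lowers the barrier, counted from the separated molecules, by 6.0 kcal/mol. With another continuum, going from the gas phase to a conductor-like polarizable continuum model of dichloromethane at B3LYP-D3(BJ)/ma-def2-SVP (with p functions on hydrogen), both on the geometries optimised in a conductor-like polarizable continuum model of acetonitrile, in electronic energy, lowers the barrier, counted from the separated molecules, by 5.2 kcal/mol. With a third, going from the gas phase to a conductor-like polarizable continuum model of water at B3LYP-D3(BJ)/ma-def2-SVP (with p functions on hydrogen), both on the geometries optimised in a conductor-like polarizable continuum model of acetonitrile, in electronic energy, lowers the barrier, counted from the separated molecules, by 6.1 kcal/mol.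

Where does the step lead? The path spans a -6.9 kcal/mol reaction energy in electronic energy between the minima at the two ends of the path at B3LYP-D3(BJ)/ma-def2-SVP (with p functions on hydrogen) in a conductor-like polarizable continuum model of acetonitrile. It also spans a -7.0 kcal/mol reaction energy in electronic energy between the minima at the two ends of the path at ωB97M-V/def2-TZVP//B3LYP-D3(BJ)/ma-def2-SVP (with p functions on hydrogen) in a conductor-like polarizable continuum model of acetonitrile. The step ends at a -4.1 kcal/mol reaction energy in electronic energy between the separate, relaxed molecules of the two sides at ωB97M-V/def2-TZVP//B3LYP-D3(BJ)/ma-def2-SVP (with p functions on hydrogen) in a conductor-like polarizable continuum model of acetonitrile. The blind forecast of -7.0 kcal/mol for the reaction energy in electronic energy between the separate, relaxed molecules of the two sides at ωB97M-V/def2-TZVP//B3LYP-D3(BJ)/ma-def2-SVP (with p functions on hydrogen) in a conductor-like polarizable continuum model of acetonitrile lies 2.9 kcal/mol under the calculated value.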